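On the board we draw `c1(OC)c[cH:1][c:2](-[c:6]2[n:4]cnc3n(C(C4CC4)C4CC4)c(=O)c([n:5][c:8]32)C)[c:7](c1)C`, compound P, and we start at its methoxy group. We walk round the benzene ring that holds this group until we reach C2, where the bond C2-C6 carries us into a pyrimidine ring. Behind that ring lies a fused pyrazinone ring, with a ring methyl group, a carbonyl group and a nitrogen that holds a dicyclopropylmethyl group. Beside it we draw `[cH:15]1cc(C)c[c:14]([c:13]1-[c:12]1[c:16]2c([nH]cc2[C:10](F)(F)F)nc(SC)[n:17]1)[CH3:11]`, compound Q, and we start at its methylthio group. This group sits on a pyrimidine ring, and we walk round that ring to C12, where the bond C12-C13 carries us out to a dimethylbenzene ring. The step, each time, is the passage of two linked aromatic rings through one plane. Both drawings give us the same frame: each axis ties a benzene ring to a pyrimidine ring that wears a fused partner. The origin of the energies and structures is OrbMol v2 (a neural network potential). The partners part ways on the board. Compound P has its pyrazinone ring, with N5 bonded to C8, while compound Q has a pyrrole ring with a free ring nitrogen-hydrogen group, and the carbon of that ring beside C16 holds the trifluoromethyl carbon C10.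

We take compound P and label its flanks. Next to the axis of compound P, C7 bears a methyl group, C1 bears a hydrogen, C8 belongs to a fused ring and N4 is bare. Going through the plane brings C8 of compound P past C1 and N4 past C7. In the starting form the angle between the two ring planes of compound P is about 50°, at the top of the barrier 0°, in the final form about 50°. On the edge where C8 of compound P faces C1, the closest contact at the top of the barrier is N5···H1 at 2.06 Å.

Now we repeat the exercise on compound Q. Around C13-C12 of compound Q, C16 belongs to a fused ring, N17 is bare, C14 bears a methyl group and C15 bears a hydrogen. At the top of the barrier C14 of compound Q faces N17 and C15 faces C16. The angle between the two ring planes of compound Q goes from about 70° in the starting form to 7° at the top of the barrier and to about 65° in the final form. The torsion C14-C13-C12-C16 of compound Q is 171° at the top of the barrier. On the edge where C14 of compound Q faces N17, the closest contact at the top of the barrier is H11···N17 at 2.48 Å. On the edge where C15 of compound Q faces C16, the closest contact at the top of the barrier is H15···C10 at 2.23 Å. The angle C13-C12-N17 of compound Q goes from 117° in the starting form to 115° at the top of the barrier and to 117° in the final form. C13-C12 of compound Q keeps the value 1.49 Å from start to end.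

With both geometries on the board, we turn to the energies. The zero is the starting minimum, with gas-phase electronic energy. On that scale we write down a climb of 5.8 kcal/mol to the saddle point for compound P and a barrier of 13.7 kcal/mol for compound Q. One starting conformer of each molecule was followed. End minus start of compound P comes to 0.1 kcal/mol, and the two count as level. The potential aims to copy ωB97M-V with def2-TZVPD. End minus start of compound Q is 0.0 kcal/mol, too little to call one the lower. Compound Q has the higher barrier, 7.9 kcal/mol above that of compound P. We look back at the drawings, where the pyrazinone partner of compound P stands across from the pyrrole partner of compound Q and its trifluoromethyl group. These are different molecules, so a gap in barrier need not come from the axis alone. We also look at the paths we have traced, each drawn as a single line across the board. Each molecule has one computed transition state here, and others may exist.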